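`COC(=O)[c:5]1[n:1][n:3][n:8](-c2ccc(C#N)cc2)[n:7]1`

The bonds to break are C5-N1 and N8-N3, and no new bond has to be made between atoms that were apart; you can read that off the reaction as drawn, `COC(=O)[c:5]1[n:1][n:3][n:8](-c2ccc(C#N)cc2)[n:7]1>>COC(=O)[C:5]#[N+:7][N-:8]c1ccc(C#N)cc1.[N:1]#[N:3]`. Take the left side with me. The reactant holds a five-membered ring of one carbon and four nitrogen atoms. Going round it, you meet C5, N1, N3, N8 and N7, and N7 is bonded back to C5. C5 carries the methyl ester group, and N8 carries a benzene ring with a cyano group on the opposite ring carbon.

Now take the right side. N1 and N3 leave the ring as a pair, and they appear as `N#N`, drawn with a triple bond between them. C5, N7 and N8 stay with both substituents in `COC(=O)[C:5]#[N+:7][N-:8]c1ccc(C#N)cc1`. In that drawing C5 and N7 are joined by a triple bond, N7 bears a formal positive charge and N8 a formal negative charge. As drawn, from left to right, this step is a loss of dinitrogen from a 2,5-disubstituted tetrazole to a nitrile imine.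

Two questions are open for you now, and we take each one at the place on the path where it comes up. You need two conventions for what follows. The bond orders are of Wiberg's kind, in the IAO basis and the charges are IAO charges. Energies are given in electronic energy at B3LYP-D3(BJ)/def2-SVP in the gas phase, unless something else is named, and a barrier is counted from the minimum at the reactant end of the path.

Now follow the path from the reactant end, and keep your eyes on the labels. Watch N8-N3 and C5-N1 here: at 25% of the stretch of the path in which the bonds change the electronic energy at B3LYP-D3(BJ)/def2-SVP in the gas phase is 22.6 kcal/mol above the minimum at the reactant end of the path, with C5-N1 at 1.39 Å (bond order 1.14), N8-N3 at 1.90 Å (0.61). Do C5-N1 and N8-N3 change together or one after the other? Along the path N8-N3 changes before C5-N1. Put in numbers, N8-N3 is half changed at 24% of the stretch of the path in which the bonds change, and C5-N1 is half changed at 66% of that stretch. The path runs in two stages through a single transition state, with no minimum between them.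

Where does the transition state lie? The transition state comes at 71% of the stretch of the path in which the bonds change. And how far have the bond changes come at that point? Judged by how far the bond changes have come at the transition state, 73% on average (under 40% early, over 60% late), the transition state is late; the per cent of the stretch says where it lies on the way, which is another measure. What do C5-N1 and N8-N3 look like there? At 71% of the stretch of the path in which the bonds change the electronic energy at B3LYP-D3(BJ)/def2-SVP in the gas phase is 33.6 kcal/mol above the minimum at the reactant end of the path, with C5-N1 at 1.78 Å (bond order 0.50), N8-N3 at 2.38 Å (0.20). How high is that? The calculation gives a barrier in electronic energy above the minimum at the reactant end of the path at B3LYP-D3(BJ)/def2-SVP in the gas phase that comes to 33.6 kcal/mol. Beside it stands a barrier in electronic energy above the minimum at the reactant end of the path at ωB97M-V/def2-TZVP//B3LYP-D3(BJ)/def2-SVP in the gas phase that comes to 42.5 kcal/mol.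

Now go to the close of the stretch and look at C5-N1 and N8-N3 again: at 100% of the stretch of the path in which the bonds change the electronic energy at B3LYP-D3(BJ)/def2-SVP in the gas phase is 23.4 kcal/mol above the minimum at the reactant end of the path, with C5-N1 at 2.36 Å (bond order 0.08), N8-N3 at 2.56 Å (0.05). At 100% of that stretch the path is not yet at its end: the energy there lies 10.3 kcal/mol above the minimum at the product end of the path. The step as a whole carries a 13.1 kcal/mol reaction energy in electronic energy between the minima at the two ends of the path at B3LYP-D3(BJ)/def2-SVP in the gas phase.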